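The ring in which the bonds change holds six atoms at the saddle point of this step, and the transition state is exo: `Br/[CH:9]=[CH:1]/[CH:7]=[CH2:6].c1cc(C[CH:3]=[O:5])ccn1>>Br[C@@H:9]1[CH:1]=[CH:7][CH2:6][C@@H:3](Cc2ccncc2)[O:5]1`. The step drawn here, read from left to right, is a hetero-Diels-Alder reaction of a diene with a heterodienophile.

What changes in that ring? The drawing answers this. A chain of four carbons, C9, C1, C7 and C6, meets the carbonyl group of the aldehyde, C3 and O5. Bromine stands on C9, and C3 carries a methylene link to a pyridine ring. Two bonds form. C6-C3 joins the methylene end of the chain to the carbonyl carbon, and C9-O5 joins the carbonyl oxygen to the carbon that bears bromine. C3-O5 drops to a single bond, C6-C7 and C1-C9 each drop to a single bond, and C7-C1 rises to a double bond. In the product, O5 links C9 and C3 within a ring that holds this new double bond.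

Where does the energy of this saddle point stand? The saddle point and the minima on both sides were optimised at B3LYP-D3(BJ)/def2-SVP in gas phase, and every other level named here is a single point on those geometries. What barrier does each level give for this one saddle point, and what reaction energy? How far does each barrier lie from the number at the geometry's own level?

The level is B3LYP-D3(BJ)/def2-SVP in the gas phase, the energies are given in electronic energy and a barrier is counted from the separated molecules, unless something else is named. The geometry's own level comes to a 17.5 kcal/mol barrier above the separated molecules, in electronic energy at B3LYP-D3(BJ)/def2-SVP in the gas phase. With the dispersion term removed, the calculation arrives at a 28.2 kcal/mol barrier above the separated molecules, in electronic energy at B3LYP/def2-SVP//B3LYP-D3(BJ)/def2-SVP in the gas phase. A change of basis set brings a 27.1 kcal/mol barrier above the separated molecules, in electronic energy at B3LYP/6-31G(d)//B3LYP-D3(BJ)/def2-SVP in the gas phase. That basis set with the dispersion term included yields a 16.3 kcal/mol barrier above the separated molecules, in electronic energy at B3LYP-D3(BJ)/6-31G(d)//B3LYP-D3(BJ)/def2-SVP in the gas phase. The series closes with a 23.0 kcal/mol barrier above the separated molecules, in electronic energy at ωB97M-V/def2-TZVP//B3LYP-D3(BJ)/def2-SVP in the gas phase.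

Now the reaction energies, in the same order of levels. The series opens with a -35.6 kcal/mol reaction energy between the separate, relaxed molecules of the two sides, in electronic energy at B3LYP-D3(BJ)/def2-SVP in the gas phase. Next stands a -27.4 kcal/mol reaction energy between the separate, relaxed molecules of the two sides, in electronic energy at B3LYP/def2-SVP//B3LYP-D3(BJ)/def2-SVP in the gas phase. The third entry is a -28.5 kcal/mol reaction energy between the separate, relaxed molecules of the two sides, in electronic energy at B3LYP/6-31G(d)//B3LYP-D3(BJ)/def2-SVP in the gas phase. The fourth is a -36.7 kcal/mol reaction energy between the separate, relaxed molecules of the two sides, in electronic energy at B3LYP-D3(BJ)/6-31G(d)//B3LYP-D3(BJ)/def2-SVP in the gas phase. The calculation ends this series with a -35.0 kcal/mol reaction energy between the separate, relaxed molecules of the two sides, in electronic energy at ωB97M-V/def2-TZVP//B3LYP-D3(BJ)/def2-SVP in the gas phase.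

What separates each barrier from that of the geometry's own level? The dispersion term comes up for the opening comparison: at B3LYP-D3(BJ)/def2-SVP, in electronic energy, the D3(BJ) dispersion term lowers the barrier, counted from the separated molecules, by 10.7 kcal/mol. For the change of basis set, set against B3LYP-D3(BJ)/def2-SVP, B3LYP/6-31G(d)//B3LYP-D3(BJ)/def2-SVP raises the barrier, counted from the separated molecules, by 9.6 kcal/mol (this shift includes the effect of dropping the dispersion correction); both barriers are in electronic energy in the gas phase. With the dispersion term included on that basis set, set against B3LYP-D3(BJ)/def2-SVP, B3LYP-D3(BJ)/6-31G(d)//B3LYP-D3(BJ)/def2-SVP lowers the barrier, counted from the separated molecules, by 1.2 kcal/mol; both barriers are in electronic energy in the gas phase. For the closing level of the series, set against B3LYP-D3(BJ)/def2-SVP, ωB97M-V/def2-TZVP//B3LYP-D3(BJ)/def2-SVP raises the barrier, counted from the separated molecules, by 5.5 kcal/mol; both barriers are in electronic energy in the gas phase.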